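`[H]/N=[CH:3]/[NH:5]N/[CH:4]=[N:1]\C`

Methyl on N1, hydrogen on each of C3, C4 and N5, and an unlabelled nitrogen next to each of C3 and C4: that is what this step has at its reacting atoms as drawn, `[H]/N=[CH:3]/[NH:5]N/[CH:4]=[N:1]\C>>[H]/N=[CH:3]/[N:1](C)[CH:4]1N[NH:5]1`. The steps of its class are taken from two public data sets and computed anew: those in which the same pattern of bonds between the same elements forms, breaks and changes in order.

The reactant is one open chain with four nitrogens and three carbons, neutral as drawn. Reading from the end with C3, a terminal nitrogen with one hydrogen is double-bonded to C3. C3 bears one hydrogen and is singly bonded to N5. N5 bears one hydrogen and is singly bonded to an unlabelled nitrogen, which also bears one hydrogen. That nitrogen is singly bonded to C4. C4 bears one hydrogen and is double-bonded to N1, and N1 closes the chain with its methyl group.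

Four bonds change. N5-C3 breaks. N5-C4 forms. C3-N1 forms. C4-N1 drops to a single bond. The nitrogen-nitrogen bond and the double bond from C3 to the terminal nitrogen are the same on both sides of the arrow.

The product, also neutral as drawn, has a new three-membered ring made of C4, N5 and the unlabelled nitrogen between them. N5 bears its hydrogen and sits in the ring with two single bonds to ring atoms. C4 bears its hydrogen and, outside the ring, N1. N1 now bears three groups: the methyl group, C4 and C3. C3 bears its hydrogen and the terminal nitrogen.

Geometries from B3LYP-D3(BJ)/def2-SVP; on them electronic energies in the gas phase, barriers from the minimum at the reactant end of the path. +0.4 kcal/mol: by so much this step's barrier moves from M06-2X/def2-TZVP, 76.2 kcal/mol, to ωB97M-V/def2-TZVP, 76.6 kcal/mol. Over 101 steps of the class, computed alike, that change has a median of -0.8 kcal/mol; its middle eight tenths run from -1.9 kcal/mol to +0.4 kcal/mol: this step lies at the upper edge of that span. In eight of ten or more of these steps the class's median, added to the barrier at M06-2X/def2-TZVP, gave the barrier at ωB97M-V/def2-TZVP to within 1.2 kcal/mol: on a next step of the class computed alike allow for that much. On this step itself 76.2 kcal/mol with the median added gives 75.4 kcal/mol, 1.2 kcal/mol from the 76.6 kcal/mol at ωB97M-V/def2-TZVP: within that allowance; without the median added the miss is 0.4 kcal/mol; this step is one of the 101 steps counted.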